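What has to happen to the bonds in `C[C@@H:7]1[CH:5]=[C:6](c2ccc(C#N)cc2)[CH2:4][S:8]1(=O)=O>>C/[CH:7]=[CH:5]\[C:6](c1ccc(C#N)cc1)=[CH2:4].O=[S:8]=O`, and how far along its path does the saddle point of this step lie?

C7-S8 breaks and C4-S8 breaks: these are the two bonds that go, and both of them start from S8. No bond forms between atoms that were apart. The other three changes lie between carbon atoms that are already joined: C7-C5 rises to a double bond, C6-C4 rises to a double bond, and C5-C6 drops to a single bond. Those changes turn the reactant `C[C@@H]1C=C(c2ccc(C#N)cc2)CS1(=O)=O` into the diene `C=C(/C=C\C)c1ccc(C#N)cc1` and sulfur dioxide, `O=S=O`.

As drawn, from left to right, this step is a cheletropic loss of sulfur dioxide from a 3-sulfolene to a diene.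

Now let us walk through the reactant slowly, atom by atom. Its ring has five members. Going round from the sulfur, S8 is bonded to C7, C7 to C5, C5 to C6 by the double bond, C6 to C4, and C4 back to S8. S8 also carries two oxygen atoms, and both sulfur-oxygen bonds are double bonds on each side of the arrow, in the ring and in the free molecule alike.

The two carbons bonded to sulfur differ from each other. C7 bears a methyl group and one hydrogen, and it is the stereocentre of the reactant as drawn. C4 is a methylene carbon with two hydrogens and no other group.

The two alkene carbons of the ring differ as well. C5 bears one hydrogen and is the neighbour of C7. C6 is the neighbour of C4 and bears a benzene ring, which carries a cyano group in the para position. That substituted ring therefore stands next to one of the carbons that lose sulfur, and it is bonded to neither of them.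

On the product side, the four carbons form an open chain running C4, C6, C5, C7, with a double bond at each end of it. C4 is now a terminal methylene end. C7 keeps its methyl group and its hydrogen, and it is now an alkene carbon. As drawn, the methyl group and C6 stand cis across the C7-C5 double bond. The benzene ring stays on C6, an inner carbon of the diene, and the cyano group is untouched.

Energies are electronic, at B3LYP-D3(BJ)/def2-SVP in the gas phase, counted from the minimum at the reactant end of the path; how far a bond has come means the share made of its change in Wiberg bond order between the path's two ends. This step's barrier is 23.0 kcal/mol and its reaction energy +1.5 kcal/mol. The saddle point in numbers: C7-S8 2.51 Å (bond order 0.25) and C4-S8 2.18 Å (bond order 0.42). The 408 steps of its class, computed alike, have a median of 54% for how far the two breaking bonds have come at the saddle point, and eight of ten lie between 50% and 58%; here it is 57% on the mean: this step lies at the upper edge of that span, within a point of its end. Of these steps the half with a reaction energy of +1.1 kcal/mol or under has its saddle points at a median of 54%, the other half at 55%: within a point of each other: in this class the two halves do not part; this step is of the half with the higher reaction energies. Three classes computed alike, in the order of their median reaction energies, each with that median and with the median of how far the bonds have come at its saddle points: 405 steps of the kind a 1,3-dipolar cycloaddition of a sulfine (a thiocarbonyl oxide) to an alkyne: -57.5 kcal/mol, 30%; 195 steps of the kind a rearrangement of an isocyanide to a nitrile: -19.3 kcal/mol, 61%; this step's own class, 408 steps: +1.1 kcal/mol, 54%. On a next step of this step's class allow for 4 points to either side of the class's median: eight of ten or more of its steps lie within that. On the same geometries the more reliable ωB97M-V/def2-TZVP gives this step a barrier of 37.1 kcal/mol and a reaction energy of +13.8 kcal/mol. At ωB97M-V/def2-TZVP the median reaction energy for this step's class would be about +14 kcal/mol in place of +1.1 kcal/mol. At ωB97M-V/def2-TZVP the median reaction energy for the 1,3-dipolar cycloaddition of a sulfine to an alkyne would be about -50 kcal/mol in place of -57.5 kcal/mol.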